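What sits on the reacting atoms? The step as drawn is `CC(=O)OC[C:9](COC(C)=O)=[C:8]=O.FC(F)(F)[C:4]#[CH:2]>>CC(=O)OC[C:9]1(COC(C)=O)[C:8](=O)[CH:2]=[C:4]1C(F)(F)F`. On the left, C9 carries two methylene arms, each ending in an ester group, and it is double-bonded to C8, which in turn is double-bonded to oxygen. In the other molecule, C2 bears one hydrogen and C4 bears the trifluoromethyl group, with a triple bond between these two carbons. On the right, C9 still holds both arms, C8 keeps its oxygen, and a four-membered ring of C9, C8, C2 and C4 has appeared, with the trifluoromethyl group on C4, right next to C9. Two bonds form: C9-C4 and C8-C2. C9-C8 drops to a single bond, and C2-C4 drops to a double bond. As drawn, from left to right, this step is a [2+2] cycloaddition of a ketene with an alkyne to a cyclobutenone.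

A drawing carries no energy, so a sceptic has to ask for each number separately. How high is the saddle point at the level where it was found? What does each other level give for that saddle point? How far does each of those numbers stand from the first? And what becomes of the reaction energy from one level to the next?

The saddle point and the minima on both sides were optimised at B3LYP-D3(BJ)/def2-SVP, and each other level enters as a single point on those geometries. Unless the sentence names something else, read every energy as electronic energy at B3LYP-D3(BJ)/def2-SVP in the gas phase and every barrier as measured from the separated molecules. The first thing to pin down is the climb at the geometry's own level, and the calculation finds a barrier that comes to 22.8 kcal/mol above the separated molecules, in electronic energy at B3LYP-D3(BJ)/def2-SVP in the gas phase.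

Now a different functional. A single point with it yields a barrier that comes to 28.5 kcal/mol above the separated molecules, in electronic energy at M06-2X/6-31G(d)//B3LYP-D3(BJ)/def2-SVP in the gas phase. What does a second basis set for that functional give? The answer is a barrier that comes to 32.5 kcal/mol above the separated molecules, in electronic energy at M06-2X/6-311+G(d,p)//B3LYP-D3(BJ)/def2-SVP in the gas phase. One further functional remains to be asked about, and its single point brings a barrier that comes to 28.0 kcal/mol above the separated molecules, in electronic energy at ωB97X-D/def2-SVP//B3LYP-D3(BJ)/def2-SVP in the gas phase.

What of the far end of the path? The geometry's own level assigns the step a reaction energy that comes to -50.0 kcal/mol between the separate, relaxed molecules of the two sides, in electronic energy at B3LYP-D3(BJ)/def2-SVP in the gas phase. The first single point returns a reaction energy that comes to -50.2 kcal/mol between the separate, relaxed molecules of the two sides, in electronic energy at M06-2X/6-31G(d)//B3LYP-D3(BJ)/def2-SVP in the gas phase. Its companion on the second basis set returns a reaction energy that comes to -44.1 kcal/mol between the separate, relaxed molecules of the two sides, in electronic energy at M06-2X/6-311+G(d,p)//B3LYP-D3(BJ)/def2-SVP in the gas phase. The remaining single point returns a reaction energy that comes to -55.8 kcal/mol between the separate, relaxed molecules of the two sides, in electronic energy at ωB97X-D/def2-SVP//B3LYP-D3(BJ)/def2-SVP in the gas phase.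

That leaves the question of distance, level by level, in the same order as before. In electronic energy in the gas phase, the change from B3LYP-D3(BJ)/def2-SVP to M06-2X/6-31G(d)//B3LYP-D3(BJ)/def2-SVP raises the barrier, counted from the separated molecules, by 5.7 kcal/mol. For the second basis set, in electronic energy in the gas phase, the change from B3LYP-D3(BJ)/def2-SVP to M06-2X/6-311+G(d,p)//B3LYP-D3(BJ)/def2-SVP raises the barrier, counted from the separated molecules, by 9.7 kcal/mol. And for the remaining level, in electronic energy in the gas phase, the change from B3LYP-D3(BJ)/def2-SVP to ωB97X-D/def2-SVP//B3LYP-D3(BJ)/def2-SVP raises the barrier, counted from the separated molecules, by 5.2 kcal/mol.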